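Do the two new bonds of this ring grow in step, or does one of them run out in front? The step as drawn is `C[N-:6][N+:4]#[C:8]C(F)(F)F.CCN(C)[C:2]#[N:5]>>CCN(C)[c:2]1[n:6](C)[n:4][c:8](C(F)(F)F)[n:5]1`. As drawn, from left to right, this step is a 1,3-dipolar cycloaddition of a nitrile imine to a cyano group. Partner A is `C[N-:6][N+:4]#[C:8]C(F)(F)F`, which bears N4, N6 and C8, and partner B is `CCN(C)[C:2]#[N:5]`, which bears C2 and N5. In partner A, N6 carries a methyl group and the formal negative charge, N4 carries the formal positive charge, and C8, triply bonded to N4, carries the trifluoromethyl group. In partner B, C2 is triply bonded to N5 and bears a nitrogen with an ethyl and a methyl group. Two bonds form: C8-N5 and N6-C2. The product holds a ring of five atoms, three of them nitrogen. No bond breaks outright: N4 stays joined to both N6 and C8, and N5 stays joined to C2. How long is each new bond at the saddle point, and how far has each come?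

The optimised structure has 1.97 Å for C8-N5 and 2.85 Å for N6-C2 at the transition state. The product end of the path has a C8-N5 distance of 1.36 Å at the product end of the path and an N6-C2 distance of 1.37 Å. By bond order is meant the Wiberg bond order in the IAO basis, by charge the IAO charge, at B3LYP-D3(BJ)/def2-SVP. The new bonds appear as C8-N5 with a bond order of 0.34 at the transition state and N6-C2 with a bond order of 0.06. C8-N5 has covered 26% of the way to its product bond order, and N6-C2 has covered 5% of the way to its product bond order. Along the path N6-C2 lags behind C8-N5. What of the bonds already present in partner A and partner B? The saddle point shows C8-N4 with a bond order of 1.89 at the transition state, N5-C2 with a bond order of 2.53 and N4-N6 with a bond order of 1.51. Where does this point lie between the two ends? The two forming bonds have made 15% of their change in bond order on average, and this is an early transition state. The path runs in two stages through a single transition state, with no minimum between them.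

How does charge shift across the new bond between C8 and N5? The calculation places -0.09 e on C8 at the reactant end of the path beside -0.02 e on C8 at the transition state. For the other end of that bond it places -0.33 e on N5 at the reactant end of the path beside -0.26 e on N5 at the transition state.

Energies come next. Unless the sentence names something else, read every energy as electronic energy at ωB97M-V/def2-TZVP on geometries from B3LYP-D3(BJ)/def2-SVP in the gas phase and every barrier as measured from the complex of the two partners. Which partner pays for the change of shape? The electronic distortion energy of partner A at B3LYP-D3(BJ)/def2-SVP in the gas phase, 14.4 kcal/mol, is larger than that of partner B, 0.9 kcal/mol. The two partners, once bent, meet with an electronic interaction energy of -15.3 kcal/mol between the two distorted partners at the transition state at B3LYP-D3(BJ)/def2-SVP in the gas phase. How high is the climb? The computed step has a barrier that comes to 9.2 kcal/mol in electronic energy above the complex of the two partners at ωB97M-V/def2-TZVP//B3LYP-D3(BJ)/def2-SVP in the gas phase. Where does the step end? It closes with a -87.1 kcal/mol reaction energy in electronic energy between the minima at the two ends of the path at ωB97M-V/def2-TZVP//B3LYP-D3(BJ)/def2-SVP in the gas phase.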